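`CC[C@@:7]1(C2CCCC2)[CH2:9][C:1](=O)[O:2]1>>CC[C:7](C1CCCC1)=[CH2:9].O=[C:1]=[O:2]`

`CC[C@@:7]1(c2ccccc2F)[CH2:9][C:1](=O)[O:2]1>>CC[C:7](c1ccccc1F)=[CH2:9].O=[C:1]=[O:2]`

Taken from left to right as drawn, the one reaction is a loss of carbon dioxide from a beta-lactone ([2+2] cycloreversion to an alkene) and so is the other.

One group separates the two reactions: the cyclopentyl member carries a cyclopentyl ring where the 2-fluorophenyl member carries a 2-fluorophenyl ring. On the left-hand side of each stands a single molecule, a beta-lactone with a four-membered ring. Around that ring run C7, C9, C1 and O2: C1 is the carbonyl carbon, O2 the ring oxygen, C9 a methylene carbon, and C7 a ring carbon that also bears an ethyl group and the changed group. On the right-hand side of each stand two molecules: carbon dioxide, which holds C1 and O2, and an alkene, which holds C7 and C9. The bonds concerned are the same in both members. C9-C1 and C7-O2 are gone on the right-hand side. C9-C7 rises to a double bond, and so does O2-C1. The changed group sits on C7 on both sides, directly on an atom whose bonds change. In the 2-fluorophenyl member, the fluorine stands further off, on the ring carbon next to the one bonded to C7.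

For both members the reaction energy is taken between the separate, relaxed molecules of the two sides, right-hand side less left-hand side; a difference of 1.0 kcal/mol or less is too close to call; above that, the lower reaction energy is the more negative or less positive one; the four numbers rest on the structures optimised at B3LYP-D3(BJ)/def2-SVP, on which the harmonic frequencies are computed at the same level; the level B3LYP-D3(BJ)/def2-SVP and the gas phase are common to the four reaction energies; in the free energies the temperature is 298.15 K and each molecule is an ideal gas at 1 atm; two product molecules have more free motion than the one reactant had, and only the free energy counts that gain of entropy.

In electronic energy, -4.5 kcal/mol is computed as the reaction energy of the cyclopentyl member, -5.9 kcal/mol as that of the 2-fluorophenyl member; the 2-fluorophenyl member's reaction energy is the lower of the two, by 1.4 kcal/mol.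

The cyclopentyl member has a reaction energy of -18.6 kcal/mol in free energy, the 2-fluorophenyl member one of -20.1 kcal/mol: the 2-fluorophenyl member is lower in reaction energy by 1.5 kcal/mol.

The 2-fluorophenyl member's reaction energy less the cyclopentyl member's equals the energy of an exchange on paper, in which the 2-fluorophenyl member's reaction runs forwards and the cyclopentyl member's backwards.

From electronic energy to free energy, -14.1 kcal/mol is the shift of the cyclopentyl member's reaction energy and -14.2 kcal/mol that of the 2-fluorophenyl member's; the difference between the two changes by 0.1 kcal/mol, from -1.4 kcal/mol to -1.5 kcal/mol.

Within the class (196 counted pairs from 106 reactions), the median sizes are 13.7 kcal/mol for the shift of a reaction energy and 0.4 kcal/mol for the change of a difference; in eight pairs out of ten the change stays at 0.7 kcal/mol or less; a lower member can be named in electronic energy in 140 pairs: in free energy the same member is lower in 133, the other in none, and the call is too close in 7; that count includes this pair.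

For a pair of the class that was not counted, take the difference in free energy to be its value in electronic energy: within 0.7 kcal/mol of that value eight times out of ten; of the 140 ranked pairs the ranking survives in 133; one reaction energy alone shifts by 13.7 kcal/mol in the median, at least double the 0.4 kcal/mol of a difference; agreement between the two settings is counted; the accuracy of the harmonic treatment is a separate matter.

The rule, applied to this pair, misses by 0.1 kcal/mol, within the 0.7 kcal/mol allowed; and the 2-fluorophenyl member keeps the lower reaction energy from electronic energy to free energy.

How often such an estimate holds was counted on some computed cases of the class; for further cases it may hold less often.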